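How high is the barrier of the step `O=[S:3]1(=O)[CH2:6][CH:8]=[C:4](c2ccccc2Cl)[CH2:7]1>>O=[S:3]=O.Clc1ccccc1[C:4]([CH:8]=[CH2:6])=[CH2:7]` at each of the three levels of theory applied to it?

The reactant `O=[S:3]1(=O)[CH2:6][CH:8]=[C:4](c2ccccc2Cl)[CH2:7]1` has a ring of five atoms: S3, C6, C8, C4 and C7. S3 bears two oxygen atoms and sits between the methylene carbons C6 and C7. C8 carries one hydrogen and is double-bonded to C4, and C4 carries an ortho-chlorophenyl group and is also bonded to C7. Read from left to right, the bonds C6-S3 and C7-S3 break. C6-C8 rises to a double bond, C4-C7 rises to a double bond, and C8-C4 drops to a single bond. The chlorophenyl group stays on C4 in the open-chain product `C=CC(=C)c1ccccc1Cl`, and S3 leaves with its two oxygen atoms as `O=S=O`.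

As drawn, from left to right, this step is a cheletropic loss of sulfur dioxide from a 3-sulfolene to a diene.

The saddle point and the minima on both sides were optimised at B3LYP-D3(BJ)/def2-SVP. Two further levels are single points on those geometries, ωB97X-D/def2-SVP and then ωB97X-D/def2-TZVP. The first of these has the basis set of the geometry's own level with another functional, and the second keeps that functional and changes the basis set. How high is the barrier at the geometry's own level? What do the two single points give? How far does each stand from the geometry's own level?

What follows is electronic energy at B3LYP-D3(BJ)/def2-SVP in the gas phase wherever nothing else is named, with each barrier counted from the reactant at its lowest located minimum. The calculation finds a 19.3 kcal/mol barrier in electronic energy above the reactant at its lowest located minimum at B3LYP-D3(BJ)/def2-SVP in the gas phase. The first single point assigns the step a 28.1 kcal/mol barrier in electronic energy above the reactant at its lowest located minimum at ωB97X-D/def2-SVP//B3LYP-D3(BJ)/def2-SVP in the gas phase. The second assigns it a 33.5 kcal/mol barrier in electronic energy above the reactant at its lowest located minimum at ωB97X-D/def2-TZVP//B3LYP-D3(BJ)/def2-SVP in the gas phase.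

How far apart do the two sides of the step lie? The calculation puts them at a reaction energy of 8.9 kcal/mol in electronic energy between the separate, relaxed molecules of the two sides at B3LYP-D3(BJ)/def2-SVP in the gas phase. The first single point gives a reaction energy of 12.9 kcal/mol in electronic energy between the separate, relaxed molecules of the two sides at ωB97X-D/def2-SVP//B3LYP-D3(BJ)/def2-SVP in the gas phase. For the second, the figure is a reaction energy of 18.1 kcal/mol in electronic energy between the separate, relaxed molecules of the two sides at ωB97X-D/def2-TZVP//B3LYP-D3(BJ)/def2-SVP in the gas phase.

Now the two single points against the geometry's own level, in the same order. For the first, going from B3LYP-D3(BJ)/def2-SVP to ωB97X-D/def2-SVP//B3LYP-D3(BJ)/def2-SVP, in electronic energy in the gas phase, raises the barrier, counted from the reactant at its lowest located minimum, by 8.8 kcal/mol. For the second, going from B3LYP-D3(BJ)/def2-SVP to ωB97X-D/def2-TZVP//B3LYP-D3(BJ)/def2-SVP, in electronic energy in the gas phase, raises the barrier, counted from the reactant at its lowest located minimum, by 14.2 kcal/mol.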